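`COC(=O)[c:7]1[n:6][n:5][n:3](-c2cccc(C#N)c2)[n:2]1`

Two substituents sit on the ring of this tetrazole: a methyl ester group on C7 and an aryl ring bearing a cyano group on N3. The five-membered ring holds four nitrogen atoms and one carbon atom. N2 lies between C7 and N3, and N5 and N6 form the opposite edge of the ring. The reaction as drawn is `COC(=O)[c:7]1[n:6][n:5][n:3](-c2cccc(C#N)c2)[n:2]1>>COC(=O)[C:7]#[N+:2][N-:3]c1cccc(C#N)c1.[N:6]#[N:5]`. The step drawn here, read from left to right, is a loss of dinitrogen from a 2,5-disubstituted tetrazole to a nitrile imine. Two bonds break, C7-N6 and N3-N5, and these are the two that tie the N5-N6 pair to the rest of the ring. N5 and N6 leave as dinitrogen, and C7, N2 and N3 remain joined in a chain with the ester group at one end and the aryl ring at the other.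

The forecaster reasoned that the ring would have to be broken and a dipole created before the triple bond of dinitrogen was complete. It thought that the ester group on C7 and the aryl group on N3 would ease the climb by taking up charge. The forecaster judged that N3-N5 would be the weaker bond and that the aryl group on N3 would help the emerging negative charge there, so N3-N5 should lengthen first and C7-N6 should follow. The forecaster argued that the ring would need to open considerably before the triple bond was set, so the transition state should sit around the middle of the path. One passage in a single stage was expected, over one transition state and with no intermediate.

What follows is electronic energy at B3LYP-D3(BJ)/def2-SVP in the gas phase wherever nothing else is named, with each barrier counted from the minimum at the reactant end of the path. The charges are IAO charges and the bond orders are of Wiberg's kind, in the IAO basis. The bonds to look at are C7-N6 and N3-N5: 1% into the stretch of the path in which the bonds change, the electronic energy at B3LYP-D3(BJ)/def2-SVP in the gas phase stands at 9.7 kcal/mol above the minimum at the reactant end of the path; C7-N6 is 1.37 Å long (bond order 1.28), N3-N5 is 1.46 Å long (1.12).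

Do these two bonds change together or one after the other? The blind forecast that N3-N5 would change before C7-N6 along the path holds: along the path N3-N5 changes before C7-N6. N3-N5 is half changed at 24% of the stretch of the path in which the bonds change, and C7-N6 is half changed at 67% of that stretch. How many stages does the path have? The blind forecast that the path would run in one stage does not hold: the path runs in two stages through a single transition state, with no minimum between them. Where does the transition state lie? The transition state lies at 72% of the stretch of the path in which the bonds change. The blind forecast that the transition state would be central does not hold: judged by how far the bond changes have come at the transition state, 74% on average (under 40% early, over 60% late), the transition state is late; the per cent of the stretch says where it lies on the way, which is another measure.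

How high is the saddle? In the calculation the climb comes out as a barrier in electronic energy above the minimum at the reactant end of the path at ωB97M-V/def2-TZVP//B3LYP-D3(BJ)/def2-SVP in the gas phase that comes to 42.7 kcal/mol. The path itself shows a barrier in electronic energy above the minimum at the reactant end of the path at B3LYP-D3(BJ)/def2-SVP in the gas phase that comes to 34.0 kcal/mol. The blind forecast of 37.0 kcal/mol for the barrier in electronic energy above the minimum at the reactant end of the path at B3LYP-D3(BJ)/def2-SVP in the gas phase was 3.0 kcal/mol too high.

C7-N6 and N3-N5 are the bonds to read once more: 74% into the stretch of the path in which the bonds change, the electronic energy at B3LYP-D3(BJ)/def2-SVP in the gas phase stands at 33.9 kcal/mol above the minimum at the reactant end of the path; C7-N6 is 1.84 Å long (bond order 0.42), N3-N5 is 2.39 Å long (0.18). The point at 74% of that stretch is not the path's end: its energy stands 20.0 kcal/mol above the minimum at the product end of the path. The calculation gives a reaction energy in electronic energy between the minima at the two ends of the path at B3LYP-D3(BJ)/def2-SVP in the gas phase that comes to 13.9 kcal/mol.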